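Let me begin with what the forecaster could see. It saw the structures, the bonds that change, the level of theory, the medium and the question. It saw no number from the calculation. I will stand where it stood and look at the drawing.

The step as drawn is `CC(C)(C)c1cc[c:2](-[c:6]2[n:8][o:5][c:1](=O)[o:3]2)cn1>>CC(C)(C)c1cc[c:2]([N:8]=[C:6]=[O:3])cn1.O=[C:1]=[O:5]`.

As drawn, from left to right, this step is a loss of carbon dioxide from a dioxazolone to an isocyanate (the Lossen type).

I read the left side. A pyridine ring carries a tert-butyl group, and C2 of that ring is bonded to C6. C6 belongs to a five-membered ring. Going round it I count C6, N8, O5, C1 and O3, and then I am back at C6. C1 also bears an exocyclic carbonyl oxygen. Now the right side. N8 is bonded to C2, C6 stays on N8, and O3 is doubly bonded to C6. A separate molecule of carbon dioxide holds C1 and O5. So three bonds break: C2-C6, N8-O5 and C1-O3. One bond forms: C2-N8. I commit to that list.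

What would someone expect from this alone? The forecaster reasoned that N8-O5 was the weak bond and the natural trigger. It expected N8-O5 to be well along toward breaking at the transition state. It expected C1-O3 to have begun to lengthen and to stay substantially bonded. The forecaster judged that progress in both breaking bonds should be substantial and incomplete. It thought an exothermic step with that progress should have its transition state around the centre of the path. The forecaster argued that loss of carbon dioxide should be a strong driving force and should lower the barrier against simple nitrogen-oxygen homolysis. It reasoned that such rings should be stable at room temperature and should decompose on moderate heating. The forecaster inferred its barrier from that behaviour.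

Now I turn to the calculation. What follows is electronic energy at ωB97M-V/def2-TZVP on geometries from B3LYP-D3(BJ)/def2-SVP in the gas phase wherever nothing else is named, with each barrier counted from the reactant at its lowest located minimum. I look for the saddle point. It carries a single imaginary frequency of 415i cm-1. Of the stretching of the four forming and breaking bonds in the imaginary mode, N8-O5 makes up 43%. Of the stretching of the four forming and breaking bonds in the imaginary mode, C1-O3 makes up 36%.

I take the nitrogen-oxygen bond now. The calculation has N8-O5 measuring 1.41 Å at the reactant end of the path and N8-O5 measuring 1.93 Å at the transition state. The forecast of 1.95 Å for N8-O5 is 0.02 Å longer than the calculated value and counts as a hit.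

Next is the carbon-oxygen bond that joins C1 to O3. The optimised structures give C1-O3 measuring 1.38 Å at the reactant end of the path and C1-O3 measuring 2.12 Å at the transition state. The forecast of 1.70 Å for C1-O3 is 0.42 Å shorter than the calculated value.

Then the carbon C2, which must trade C6 for N8. The bond it gives up shows C2-C6 measuring 1.46 Å at the reactant end of the path and C2-C6 measuring 1.52 Å at the transition state. The new bond shows C2-N8 measuring 2.14 Å and C2-N8 measuring 1.39 Å at the product end of the path.

I need a scale for the bonds now. The bond orders are of Wiberg's kind, in the IAO basis and the charges are IAO charges, at B3LYP-D3(BJ)/def2-SVP. The bond order of C2-C6 at the transition state, 0.85, is larger than that of N8-O5, 0.35. The bond order of C1-O3 at the transition state, 0.20, is smaller than that of N8-O5, 0.35. The new bond has a C2-N8 bond order of 0.17 at the transition state. Inside the ring I also find a C6-O3 bond order of 1.50 and an O5-C1 bond order of 1.67.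

How far has each bond come? N8-O5 stands at 65% of its change in bond order, and C1-O3 stands at 80% of its change in bond order. C2-N8 stands at 15% of its change in bond order, and C2-C6 stands at 20% of its change in bond order. The four forming and breaking bonds have made 45% of their change in bond order on average. The structure has a synchronicity of 0.59 at the transition state. The blind forecast that the transition state would be central holds: the transition state is central.

Now the course of the step. Along the path the bonds change in one stage. Along the path C2-N8 lags behind N8-O5, and along the path C2-C6 lags behind C1-O3.

I look at the two oxygens of the ring. O3 carries a charge of -0.30 e on O3 at the reactant end of the path and a charge of -0.47 e on O3 at the transition state. O5 carries a charge of -0.21 e on O5 at the reactant end of the path and a charge of -0.30 e on O5 at the transition state.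

Energy comes next, and I start with the balance of the whole step. The step comes with a reaction energy of -38.0 kcal/mol in electronic energy between the separate, relaxed molecules of the two sides at ωB97M-V/def2-TZVP//B3LYP-D3(BJ)/def2-SVP in the gas phase.

Does a continuum medium move the barrier? Going from the gas phase to the SMD (solvation model based on density) continuum model of acetonitrile at B3LYP-D3(BJ)/def2-SVP, in electronic energy, moves the barrier, counted from the reactant at its lowest located minimum, by 0.4 kcal/mol, which counts as about the same. Going from the gas phase to the SMD (solvation model based on density) continuum model of toluene at B3LYP-D3(BJ)/def2-SVP, in electronic energy, moves the barrier, counted from the reactant at its lowest located minimum, by 0.1 kcal/mol, which counts as about the same.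

Now the height itself. With the saddle point and the minima on both sides kept as optimised at B3LYP-D3(BJ)/def2-SVP, the barrier in electronic energy above the reactant at its lowest located minimum in the gas phase comes to 41.8 kcal/mol at B3LYP-D3(BJ)/def2-SVP, 40.8 kcal/mol at B3LYP-D3(BJ)/6-31G(d), 49.2 kcal/mol at PBE0-D3(BJ)/def2-SVP, 45.4 kcal/mol at ωB97X-D/def2-TZVP and 44.5 kcal/mol at ωB97M-V/def2-TZVP. The blind forecast of 32.0 kcal/mol for the barrier in electronic energy above the reactant at its lowest located minimum at ωB97M-V/def2-TZVP//B3LYP-D3(BJ)/def2-SVP in the gas phase lies 12.5 kcal/mol under the calculated value.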